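Which groups sit on the reacting atoms? In `C[S@@:1](=[O:8])[S:3][CH2:9]c1ncco1>>C[S:1][OH:8].c1coc([CH:9]=[S:3])n1`, S1 carries a methyl group and a terminal oxygen, O8, and C9 is a methylene carbon joined to a five-membered oxazole ring at the ring carbon between its nitrogen and its oxygen.

The step drawn here, read from left to right, is a syn elimination of a thiosulfinate over five centres, giving a thiocarbonyl compound and a sulfenic acid.

What are the molecules on each side? The reactant `C[S@@:1](=[O:8])[S:3][CH2:9]c1ncco1` is the thiosulfinate: S1, a stereocentre as drawn, is double-bonded to O8 and singly bonded to S3, and S3 links S1 to C9. The products are the sulfenic acid `C[S:1][OH:8]`, with S1 between the methyl group and O8 and a hydrogen on O8, and the thiocarbonyl compound `[S:3]=[CH:9]c1ncco1`, in which C9 bears one hydrogen.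

Which bonds change? H9 passes from C9 to O8: the H9-C9 bond breaks and the H9-O8 bond forms. The S3-S1 bond breaks. C9-S3 rises to a double bond, and S1-O8 drops to a single bond.

Which atoms make up the saddle point's ring? H9, O8, S1, S3 and C9 form a ring of five atoms there.

One level serves throughout, B3LYP-D3(BJ)/def2-SVP, and the energies are electronic; the zero of every barrier is the reactant at its lowest located minimum; nothing was optimised in a solvent model: the gas-phase geometries are kept, and the energy in such a model is computed on them as they are.

This step's barrier stands at 16.0 kcal/mol in a conductor-like polarizable continuum model of acetonitrile and at 15.8 kcal/mol in the SMD (solvation model based on density) continuum model of acetonitrile: a change of -0.2 kcal/mol.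

With 89 steps of this class counted, the shift of the barrier has -0.5 kcal/mol as its median and -0.7 kcal/mol to -0.3 kcal/mol as the span of eight in ten; this step is one of the counted; it lies above that span.

When a further step of the class is taken up, the barrier in the SMD model of acetonitrile is estimated as the one in the conductor-like model of acetonitrile less 0.5 kcal/mol; that estimate has a margin of 0.2 kcal/mol, the farthest that the span runs from its median; the margin speaks of the shift alone and leaves open whether either model is right.

Taking this step as the case, 16.0 kcal/mol less 0.5 kcal/mol is 15.5 kcal/mol, and the calculation in the SMD model of acetonitrile has 15.8 kcal/mol, so that 0.3 kcal/mol lies between the two, outside the margin; with nothing taken off the gap would be 0.2 kcal/mol: on this step the rule does worse than leaving the barrier as it is. The def2-SVP basis is too small for the bonds of oxidised sulfur. On the same geometries the more reliable ωB97M-V/def2-TZVP puts this step's gas-phase barrier 8.8 kcal/mol higher than B3LYP-D3(BJ)/def2-SVP does.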